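`N#CC[C@@H:8]1[CH2:3][C@H:10]2[CH:6]=[CH:11][C@@H:7]1[CH:2]=[CH:9]2>>N#CC[CH:8]=[CH2:3].[cH:10]1[cH:6][cH:11][cH:7][cH:2][cH:9]1`

`CCC[C@H:8]1[CH2:3][C@H:10]2[CH:6]=[CH:11][C@@H:7]1[CH:2]=[CH:9]2>>CCC[CH:8]=[CH2:3].[cH:10]1[cH:6][cH:11][cH:7][cH:2][cH:9]1`

The pair shown is made of two reactions of a single class: each time, from left to right as drawn, a retro-Diels-Alder loss of an alkene from a bicyclooctadiene to an arene.

Both reactions share one ring skeleton on the left-hand side and one arene on the right-hand side. On the left of the cyanomethyl member and of the propyl member stands a single bridged molecule of eight ring carbons, with double bonds at C6-C11 and C2-C9 and a saturated two-carbon bridge of C8 and C3. On the right stand two separate molecules: benzene, built from C10, C6, C11, C7, C2 and C9, and a terminal alkene, built from C8, C3 and the group on C8. In both members, C10-C3 breaks and C7-C8 breaks. C8-C3 rises to a double bond. In the benzene ring, C10-C6, C10-C9, C11-C7 and C7-C2 gain double-bond character, and C6-C11 and C2-C9, drawn double on the left, become ring bonds of the arene. The one group that is changed sits on C8: cyanomethyl in the cyanomethyl member, propyl in the propyl member. On the left-hand side it stands on a ring carbon bonded to C7; on the right-hand side it stands on an alkene carbon, next to the methylene end C3. On each side it is attached directly to an atom whose bonds change, and the atoms of the group beyond its attachment carbon lie further off.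

The four numbers rest on the structures optimised at B3LYP-D3(BJ)/def2-SVP; neither the kind of energy nor the medium changes: each number is an electronic reaction energy in the gas phase; which member has the lower, that is the more negative, reaction energy is said only for differences above 1.0 kcal/mol; a reaction energy is, for both members, the difference between the separate, relaxed molecules of the two sides, left-hand side subtracted from right-hand side.

The reaction energies at M06-2X/def2-TZVP are -2.8 kcal/mol (the cyanomethyl member) and -5.0 kcal/mol (the propyl member); the propyl member's reaction energy is the lower of the two, by 2.2 kcal/mol.

At ωB97M-V/def2-TZVP the reaction energy of the cyanomethyl member is 0.6 kcal/mol and that of the propyl member -1.6 kcal/mol; the propyl member's reaction energy is the lower of the two, by 2.2 kcal/mol.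

The difference, the propyl member's reaction energy less the cyanomethyl member's, is itself a reaction energy: that of a formal exchange, the propyl member's reaction run forwards and the cyanomethyl member's run backwards.

Between M06-2X/def2-TZVP and ωB97M-V/def2-TZVP the shifts in reaction energy are +3.4 kcal/mol for the cyanomethyl member, +3.4 kcal/mol for the propyl member; the difference is -2.2 kcal/mol both times: unchanged to the tenth.

In this class, where 130 pairs of 110 reactions are counted, this change of level shifts a reaction energy by 3.3 kcal/mol and the difference within a pair by 0.1 kcal/mol, median sizes; in eight pairs out of ten the difference changes by at most 0.5 kcal/mol; a lower member can be named at M06-2X/def2-TZVP in 66 pairs: at ωB97M-V/def2-TZVP the same member is lower in 62, the other in none, and the call is too close in 4; the pairs counted for the class include this pair.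

For one more pair from the class, estimate the difference at ωB97M-V/def2-TZVP by the one at M06-2X/def2-TZVP; eight times out of ten the two lie within 0.5 kcal/mol; the ranking is kept in 62 of 66 ranked pairs; a difference changes by 0.1 kcal/mol in the median, a reaction energy on its own shifts by 3.3 kcal/mol: at least twice as much; the 0.5 kcal/mol reflects how the differences scatter, not how accurate either level is.

The rule holds exactly here: the difference is the same to the tenth at both settings; the propyl member stays the lower member, at M06-2X/def2-TZVP and at ωB97M-V/def2-TZVP.

How often such an estimate holds was counted on some computed cases of the class; for further cases it may hold less often.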